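`CO[C@@H]1C[C:5](=[O:3])c2cc(C(N)=O)ncc21.[FeH2:1]<-1<-2(<-[NH:6](CC[P:2]1(C(C)C)C(C)C)CC[P:7]2(C(C)C)C(C)C)<-[C-]#[O+]`

Start with what sits next to the metal: Fe1 carries the hydrides H1a and H1b, and N6 bears a hydrogen, H6. From N6, two ethylene chains run out, one ending at P2 and the other at P7. The partner is a ketone: C5 bonds to O3 and belongs to a five-membered ring fused to a pyridine. Moving round that ring from C5, a methylene comes first, then the carbon with the methoxy group, and the pyridine carries a carboxamide. Here is the step: `CO[C@@H]1C[C:5](=[O:3])c2cc(C(N)=O)ncc21.[FeH2:1]<-1<-2(<-[NH:6](CC[P:2]1(C(C)C)C(C)C)CC[P:7]2(C(C)C)C(C)C)<-[C-]#[O+]>>CO[C@@H]1C[C@@H:5]([O-:3])c2cc(C(N)=O)ncc21.[FeH+:1]<-1<-2(<-[C-]#[O+])<-[P:7](C(C)C)(C(C)C)CC[NH:6]1CC[P:2]2(C(C)C)C(C)C`. The step is the shift of a hydride from a pincer complex of iron to a carbonyl group, as far as the ion pair. In the starting complex Fe1 bears carbon monoxide and an amine pincer with two diisopropylphosphino arms. The origin of both energies and geometries is OrbMol v2 (a neural network potential). The two drawn molecules form one complex at the start. By the drawing, C5-H1b forms, and Fe1-H1b breaks. The complex was taken as a singlet throughout.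

The forecaster had the drawing, the kind of step, the method and a note on the starting form, but no number. The forecaster began with the iron, read as a six-coordinate centre with its two hydrides opposite each other, and judged that this placement left H1b weakly held and strongly hydridic. It reasoned that the electron-rich phosphine arms pushed the same way, and that the lone carbon monoxide pulled back only a little. On the acceptor side, it judged that the electron-poor pyridine and its carboxamide made C5 unusually electrophilic and, mistakenly, that they offered room to spread the growing alkoxide charge; as C5 becomes saturated, they can stabilise that charge inductively but not by conjugation. H6 looked ready to hold O3 from the outset and to tighten that contact along the path, which paid for the charge separation as it developed, and the forecaster settled on an easy outer-sphere transfer. Separating charge in the gas phase normally costs heavily, but the contact pair, its attraction to the cationic iron, the new carbon-hydrogen bond and the relief of the hydride-opposite-hydride strain seemed to cancel the lost carbonyl pi bond, leaving the step just downhill. The forecaster reasoned that a low barrier with so little energy change pointed to a slightly early saddle point, with H1b only modestly stretched from iron and its new bond to C5 still long.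

Now the calculation. OrbMol v2 imitates ωB97M-V/def2-TZVPD, and a small network taught at this level on like steps corrected its electronic energies. Zero-point energy is missing from the electronic energies, and a hydrogen moves in this step. Gas-phase electronic energy is meant, measured from the first minimum. The hydride has to get over a barrier of 3.9 kcal/mol. A single conformer and arrangement of the partners was followed, and a lower one is not ruled out. The guess for the barrier, 7.0 kcal/mol, lay 3.1 kcal/mol too high. Starting from the ion pair, H1b faces a return barrier of 6.3 kcal/mol. What about the energy of the whole step? The end lies 2.4 kcal/mol below the start. For end minus start the forecast was -2.0 kcal/mol, 0.4 kcal/mol too high.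

How far along is H1b? C5-H1b measures 1.67 Å in the transition state, and at the transition state Fe1-H1b stands at 1.66 Å. The guess of 1.60 Å for C5-H1b at the saddle point lay 0.07 Å too short, and on Fe1-H1b in the transition structure the forecaster named 1.68 Å, which is 0.02 Å too long. And what is H6 doing meanwhile? O3···H6 measures 1.84 Å at the saddle, and N6-H6 is 1.03 Å in the transition state. O3-C5 reads 1.24 Å at the transition state, and Fe1-H1a is 1.54 Å in the transition state. The pincer contacts go in the notes too. Fe1-N6 is 2.07 Å in the transition structure. Fe1-P7 is 2.19 Å at the transition state, and at the transition state Fe1-P2 stands at 2.22 Å. No bond lengths are given for the start and the end, as too few were checked. H6 stays on N6, and at the end it holds O3 in an ion pair, and its own move was not followed. The drawing omits it, but at the end H1b is still held by Fe1 as well. This is a single step of the cycle, from a complex taken as already formed.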